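`COC[N:5]=[N+:3]=[N-:1].c1cc([C:9]#[CH:7])co1`

What does replacing the methoxymethyl group on N5 of an azide by a vinyl group do to the barrier of its cycloaddition with an alkyne that carries a furan ring, and what does it do to the transition state?

The methoxymethyl reaction is drawn `COC[N:5]=[N+:3]=[N-:1].c1cc([C:9]#[CH:7])co1>>COC[n:5]1[n:3][n:1][cH:7][c:9]1-c1ccoc1` and the vinyl reaction `C=C[N:5]=[N+:3]=[N-:1].c1cc([C:9]#[CH:7])co1>>C=C[n:5]1[n:3][n:1][cH:7][c:9]1-c1ccoc1`. In both, the azide chain runs N5, N3, N1, and the varied group stands directly on N5, an atom that gains a bond. The alkyne has C7 at its terminal end, bearing hydrogen, and C9 at its internal end, bearing the furan ring. Two bonds form: N5-C9 and N1-C7. The varied group and the furan ring therefore end up on adjacent atoms of the triazole product. The methoxymethyl group joins N5 through a saturated carbon that bears an oxygen, and the vinyl group joins N5 through a carbon of a carbon-carbon double bond. Everything else in the two reactions is the same.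

From these structures the forecaster expected the vinyl group to conjugate with the azide. That conjugation should raise the filled orbital of the dipole and lower its empty one, and it should improve orbital interaction in both directions with the alkyne. The forecaster reasoned that the methoxymethyl group would offer no such conjugation. It expected some conjugation to be lost as N5 bonds to C9, at a small cost in distortion. The forecaster concluded that the orbital gain would outweigh this penalty; it expected a lower barrier for the vinyl azide by a definite gap.

Unless something else is named, barriers are counted from the separated molecules and given in electronic energy, in the gas phase, at ωB97M-V/def2-TZVP//B3LYP-D3(BJ)/def2-SVP. On the direction of the effect, the blind forecast that the vinyl member would have the lower barrier does not hold: the barrier in electronic energy above the separated molecules at ωB97M-V/def2-TZVP//B3LYP-D3(BJ)/def2-SVP in the gas phase for the vinyl member, 20.2 kcal/mol, is higher than that for the methoxymethyl member, 18.4 kcal/mol. The blind forecast of 1.5 kcal/mol for the gap by which the vinyl member would lie below the other, both barriers taken in electronic energy above the separated molecules at ωB97M-V/def2-TZVP//B3LYP-D3(BJ)/def2-SVP in the gas phase, came out 3.3 kcal/mol too large. In the calculation, the barrier in electronic energy above the separated molecules at ωB97M-V/def2-TZVP//B3LYP-D3(BJ)/def2-SVP in the gas phase of the methoxymethyl member lies 1.8 kcal/mol below that of the vinyl member.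

Next come the two transition states, and for these bond orders are Wiberg bond orders in the IAO basis, at B3LYP-D3(BJ)/def2-SVP. The varied group stands on N5. The next bond to ask about is N5-C9. N5-C9 at the transition state of the methoxymethyl member, 2.24 Å, is shorter than that bond at the transition state of the vinyl member, 2.28 Å. The other forming bond is N1-C7, between the terminal nitrogen of the azide and the terminal carbon of the alkyne. The two members are about the same in the N1-C7 distance and the mean share of their change in bond order that the two forming bonds have made, all at the transition state.

Each member can also be read on its own. Within the methoxymethyl member, N1-C7 at the transition state of the methoxymethyl member, 2.11 Å, is shorter than N5-C9, 2.24 Å. N1-C7 and N5-C9 are about equally far along at the transition state of the methoxymethyl member. In the vinyl member, N1-C7 at the transition state of the vinyl member, 2.09 Å, is shorter than N5-C9, 2.28 Å.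

How evenly do the two bonds change? The methoxymethyl member shows a synchronicity of 0.90 at the transition state of the methoxymethyl member, and the vinyl member shows a synchronicity of 0.85 at the transition state of the vinyl member.

Where on the path do the saddle points lie? The transition state is early in both members.

And where does the step end? The reaction energy in electronic energy between the separate, relaxed molecules of the two sides at ωB97M-V/def2-TZVP//B3LYP-D3(BJ)/def2-SVP in the gas phase for the methoxymethyl member, -75.6 kcal/mol, is lower than that for the vinyl member, -70.7 kcal/mol.

The geometries have a level of their own, and there the barrier in electronic energy above the separated molecules at B3LYP-D3(BJ)/def2-SVP in the gas phase for the methoxymethyl member, 12.7 kcal/mol, is lower than that for the vinyl member, 13.8 kcal/mol.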